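The bonds to watch in `C[N+:8]([B-:5](F)(F)[CH2:6][C:2](c1ccc(C#N)cc1)=[CH2:1])=[CH2:4]>>C[N:8]([B:5](F)F)[CH2:4][CH2:1][C:2](c1ccc(C#N)cc1)=[CH2:6]` are C1-C4, which forms, and C6-B5, which breaks. C1 is the methylene end of the alkene on C2, and C2 also bears the ring with the cyano group. C4 is the methylene carbon double-bonded to N8, which carries the formal positive charge. B5 carries the formal negative charge and two fluorines, and it is bonded to C6 and N8. C2-C6 rises to a double bond, C1-C2 drops to a single bond, and N8-C4 drops to a single bond. The atoms C1, C2, C6, B5, N8 and C4 make up a ring of six, and at the saddle point they lie in a boat.

The step drawn here, read from left to right, is a transfer of the allyl group from boron to the imine carbon within the adduct of an allylborane with an imine, over a ring of six, giving an aminoborane.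

How high is the saddle point above the reactant, and does that number stay put when the kind of energy changes? From which minimum does the count begin? Unless something else is named, an energy here is an electronic energy at ωB97M-V/def2-TZVP on geometries from B3LYP-D3(BJ)/def2-SVP in the gas phase and a barrier is counted from the reactant at its lowest located minimum. The calculation gives a barrier that comes to 17.3 kcal/mol in electronic energy above the reactant at its lowest located minimum at ωB97M-V/def2-TZVP//B3LYP-D3(BJ)/def2-SVP in the gas phase.

What does zero-point energy do to this figure? The step then shows a barrier that comes to 17.3 kcal/mol in electronic energy with zero-point energy above the reactant at its lowest located minimum at ωB97M-V/def2-TZVP//B3LYP-D3(BJ)/def2-SVP in the gas phase.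

And enthalpy? Here the saddle point stands at a barrier that comes to 16.7 kcal/mol in enthalpy above the reactant at its lowest located minimum at ωB97M-V/def2-TZVP//B3LYP-D3(BJ)/def2-SVP in the gas phase.

The free energy of activation is the gap in free energy between the saddle point and the reactant, the quantity that enters the rate constant in transition-state theory. With the vibrations treated as harmonic, the step has a barrier that comes to 18.5 kcal/mol in free energy (harmonic, 1 atm) above the reactant at its lowest located minimum at ωB97M-V/def2-TZVP//B3LYP-D3(BJ)/def2-SVP in the gas phase.

How do the low modes change that value? The computed step arrives at a barrier that comes to 18.1 kcal/mol in free energy (low modes after Grimme, 1 atm) above the reactant at its lowest located minimum at ωB97M-V/def2-TZVP//B3LYP-D3(BJ)/def2-SVP in the gas phase.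

Does the standard state move either value? For the harmonic treatment, the step comes out with a barrier that comes to 18.5 kcal/mol in free energy (harmonic, 1 M) above the reactant at its lowest located minimum at ωB97M-V/def2-TZVP//B3LYP-D3(BJ)/def2-SVP in the gas phase. For the treatment of the low modes, it comes out with a barrier that comes to 18.1 kcal/mol in free energy (low modes after Grimme, 1 M) above the reactant at its lowest located minimum at ωB97M-V/def2-TZVP//B3LYP-D3(BJ)/def2-SVP in the gas phase.

From where else can the count begin? The reactant is one molecule, with boron and nitrogen already joined. The path itself offers a starting point of its own. The step has a barrier that comes to 17.3 kcal/mol in electronic energy above the minimum at the reactant end of the path at ωB97M-V/def2-TZVP//B3LYP-D3(BJ)/def2-SVP in the gas phase.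

Where does the step lead? It leads to the aminoborane `C=C(CCN(C)B(F)F)c1ccc(C#N)cc1`.

The step has a -22.8 kcal/mol reaction energy in electronic energy between the minima at the two ends of the path at ωB97M-V/def2-TZVP//B3LYP-D3(BJ)/def2-SVP in the gas phase.

It also shows a -22.2 kcal/mol reaction energy in electronic energy between the minima at the two ends of the path at B3LYP-D3(BJ)/def2-SVP in the gas phase.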